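Notes to self on the fragmentation of `CCOCCO`. On seeing the structures, the forecaster pictured a single cyclic event. It reasoned that several strong sigma bonds would have to be largely undone before any payback from the new pi bonds and the new bond between the two hydrogens could arrive. The forecaster expected a very costly barrier for that reason.

What the drawing itself says, before going further. The labelled reaction is `OC[CH2:8][O:4][CH2:3][CH3:7]>>[CH2:7]=[CH2:3].[H][H].OC[CH:8]=[O:4]`. C7 is the terminal methyl carbon of the ethyl group and carries H7. C3 is the methylene carbon next to it, bonded to the ether oxygen O4. C8 stands on the other side of O4, carries H8, and is also joined to the hydroxymethyl group. Going round H7, C7, C3, O4, C8, H8 and back to H7 gives a ring of six atoms. C7-H7 breaks, C3-O4 breaks and C8-H8 breaks, while H7-H8 forms. What is left is three products: `C=C`, `[H][H]` and `O=CCO`.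

More of the forecast. The forecaster thought that the hydroxymethyl group on C8 would matter little for the reacting atoms. It reasoned that O4 should support the carbonyl group developing at C8, and that an ether oxygen should make C3-O4 more willing to stretch than a carbon-carbon bond would be. The forecaster expected C3-O4 to be past the midpoint of its cleavage at the saddle point. It expected C7-H7 to be substantially stretched there as well. The forecaster argued that turning one molecule into three should cost energy overall, and that this cost should push the saddle point toward the product side. It guessed a late transition state because it expected the breaking bonds to be far along.

Now the calculation, geometry to begin with. At the start the calculation gives a C7-H7 distance of 1.10 Å at the reactant end of the path, a C3-O4 distance of 1.42 Å and a C8-H8 distance of 1.11 Å. The saddle point shows lengths of 0.93 Å for H7-H8 and 1.48 Å for C7-H7 and 2.17 Å for C3-O4 and 1.50 Å for C8-H8 at the transition state. For the hydrogen molecule once it is released, the calculation gives an H7-H8 distance of 0.76 Å at the product end of the path. The saddle point has a single imaginary frequency of 877i cm-1. On what moves in that mode, C8-H8 makes up 40% of the stretching of the four forming and breaking bonds in the imaginary mode, and C7-H7 makes up 35% of the stretching of the four forming and breaking bonds in the imaginary mode. For the heavy-atom bond, C3-O4 makes up 3% of the stretching of the four forming and breaking bonds in the imaginary mode.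

How far has each bond gone? A convention for these notes: charges are IAO charges and bond orders are Wiberg bond orders in the IAO basis, at B3LYP-D3(BJ)/def2-SVP. According to the calculation, C3-O4 has made 71% of its change in bond order at the transition state, and H7-H8 has made 50% of its change in bond order. For the two bonds from carbon to hydrogen, C7-H7 and C8-H8 are about equally far along at the transition state, and along the path C7-H7 and C8-H8 change together. Over the whole ring, the four forming and breaking bonds have made 62% of their change in bond order on average at the transition state. The calculation also gives a synchronicity of 0.94 at the transition state, and the path runs in one stage.

The two bonds that are drawn double in the products can be checked too. The calculation gives a bond order of 1.57 for C7-C3 at the transition state and a bond order of 1.52 for O4-C8. Charges at C8 are worth noting for later: the calculation gives -0.05 e on C8 at the reactant end of the path and then 0.14 e on C8 at the transition state.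

Energies next, with the convention stated once: what follows is electronic energy at ωB97M-V/def2-TZVP on geometries from B3LYP-D3(BJ)/def2-SVP in the gas phase wherever nothing else is named, with each barrier counted from the minimum at the reactant end of the path. The calculation gives a barrier of 80.7 kcal/mol in electronic energy above the minimum at the reactant end of the path at ωB97M-V/def2-TZVP//B3LYP-D3(BJ)/def2-SVP in the gas phase. For the whole step it gives a reaction energy of 40.1 kcal/mol in electronic energy between the minima at the two ends of the path at ωB97M-V/def2-TZVP//B3LYP-D3(BJ)/def2-SVP in the gas phase.

Verdicts, guess by guess. On the energy: the blind forecast of 82.0 kcal/mol for the barrier in electronic energy above the minimum at the reactant end of the path at ωB97M-V/def2-TZVP//B3LYP-D3(BJ)/def2-SVP in the gas phase came out 1.3 kcal/mol too high, which counts as a hit. On the bond from the methyl carbon to its hydrogen: the blind forecast of 1.48 Å for C7-H7 at the transition state came out exactly right, which counts as a hit. On the ether bond: the forecast of 2.05 Å for C3-O4 came out 0.12 Å too short, which counts as a hit. On where the saddle point lies: the blind forecast that the transition state would be late holds: the saddle point is late.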